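Let us start from what is drawn on the board. The diene `[CH2:6]=[CH:4][C:5](=[CH2:1])Br` carries its bromine on C5, an inner carbon, with the methylene ends C1 and C6 at the two termini. The aldehyde `CC[CH:2]=[O:3]` has an ethyl group and a hydrogen on C2, and O3 is its carbonyl oxygen. Two bonds form: C6-C2 is a new bond between carbons, and C1-O3 is a new bond between carbon and oxygen. The bromine sits right next to C1. The reacting atoms make a ring of six atoms at the exo transition state, and the product `CC[C@@H:2]1[CH2:6][CH:4]=[C:5](Br)[CH2:1][O:3]1` keeps the bromine on C5.

What would one say about the climb without any numbers? The forecaster reasoned that a carbonyl is a poor partner for an ordinary diene, and that its oxygen end should be reluctant to bond to carbon without acid help. The forecaster argued that the bromine pulls electron density out of a diene that would have to donate. It therefore expected a climb somewhat above that of the unsubstituted diene with a simple aldehyde. For the energy of reaction, the forecaster reasoned that two pi bonds are traded for two sigma bonds at the cost of a strong carbonyl double bond. The release should then be clear, but it was expected to stay under that of an all-carbon case.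

Now we need a convention: the level is ωB97M-V/def2-TZVP//B3LYP-D3(BJ)/def2-SVP in the gas phase and the energies are given in electronic energy, unless something else is named; a barrier is counted from the separated molecules. For this saddle point the calculation gives a barrier in electronic energy above the separated molecules at ωB97M-V/def2-TZVP//B3LYP-D3(BJ)/def2-SVP in the gas phase that comes to 29.2 kcal/mol. On that climb, the blind forecast of 28.0 kcal/mol for the barrier in electronic energy above the separated molecules at ωB97M-V/def2-TZVP//B3LYP-D3(BJ)/def2-SVP in the gas phase lies 1.2 kcal/mol under the calculated value and counts as a hit. The blind forecast of -17.0 kcal/mol for the reaction energy in electronic energy between the separate, relaxed molecules of the two sides at ωB97M-V/def2-TZVP//B3LYP-D3(BJ)/def2-SVP in the gas phase lies 10.9 kcal/mol over the calculated value.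

The same saddle point can be quoted in other kinds of energy, so we walk through them. As a start, going from electronic energy to electronic energy with zero-point energy at B3LYP-D3(BJ)/def2-SVP in the gas phase raises the barrier, counted from the separated molecules, by 2.1 kcal/mol. Next, going from electronic energy to enthalpy at B3LYP-D3(BJ)/def2-SVP in the gas phase raises the barrier, counted from the separated molecules, by 1.2 kcal/mol. The harmonic free energy comes out as a barrier in free energy (harmonic, 1 atm) above the separated molecules at ωB97M-V/def2-TZVP//B3LYP-D3(BJ)/def2-SVP in the gas phase that comes to 44.1 kcal/mol. Changing only the standard state, we write down a barrier in free energy (harmonic, 1 M) above the separated molecules at ωB97M-V/def2-TZVP//B3LYP-D3(BJ)/def2-SVP in the gas phase that comes to 42.2 kcal/mol.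

Then the soft vibrations. In the treatment after Grimme each vibration's entropy lies between that of a harmonic oscillator and that of a free rotor, closer to the rotor the softer the vibration, while zero-point energy and enthalpy stay harmonic. With it we obtain a barrier in free energy (low modes after Grimme, 1 atm) above the separated molecules at ωB97M-V/def2-TZVP//B3LYP-D3(BJ)/def2-SVP in the gas phase that comes to 44.8 kcal/mol.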